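A: The bonds that change stand in `C[C:1]1=[CH:9][C:2](=O)[C@@H:6]1C1CCC1>>C/[C:1]([CH:9]=[C:2]=O)=[CH:6]/C1CCC1`: C2-C6 breaks, C2-C9 rises to a double bond, C1-C6 rises to a double bond, and C9-C1 drops to a single bond.

B: Does a bond form between atoms that were apart?

A: None does. C2-C9, C1-C6 and C9-C1 link the same pairs of atoms on both sides. On the left, C1, C9, C2 and C6 make a four-membered ring; on the right they make an open chain, and C2 carries two double bonds, one to C9 and one to oxygen. The methyl group stays on C1 and the cyclobutane ring stays on C6.

A: As drawn, from left to right, this step is an electrocyclic ring opening of a cyclobutenone to a vinylketene.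

B: Where was the geometry found, and what is open?

A: The saddle point and the minima on both sides were optimised at B3LYP-D3(BJ)/def2-SVP; every other level here is a single point on those geometries. How high is the saddle point above the reactant, and how far does that number differ from level to level?

B: Start with the geometry's own level.

A: What follows is electronic energy at B3LYP-D3(BJ)/def2-SVP in the gas phase wherever nothing else is named, with each barrier counted from the reactant at its lowest located minimum. The calculation finds a barrier in electronic energy above the reactant at its lowest located minimum at B3LYP-D3(BJ)/def2-SVP in the gas phase that comes to 29.4 kcal/mol. For the step as a whole, it has a 0.1 kcal/mol reaction energy in electronic energy between the separate, relaxed molecules of the two sides at B3LYP-D3(BJ)/def2-SVP in the gas phase.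

B: Now keep the functional and change the basis set. What comes at B3LYP-D3(BJ)/def2-TZVP?

A: That single point brings a barrier in electronic energy above the reactant at its lowest located minimum at B3LYP-D3(BJ)/def2-TZVP//B3LYP-D3(BJ)/def2-SVP in the gas phase that comes to 27.5 kcal/mol. Beside it stands a -2.7 kcal/mol reaction energy in electronic energy between the separate, relaxed molecules of the two sides at B3LYP-D3(BJ)/def2-TZVP//B3LYP-D3(BJ)/def2-SVP in the gas phase. Set against B3LYP-D3(BJ)/def2-SVP, B3LYP-D3(BJ)/def2-TZVP//B3LYP-D3(BJ)/def2-SVP lowers the barrier, counted from the reactant at its lowest located minimum, by 1.8 kcal/mol, both in electronic energy in the gas phase.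

B: And with another functional and another basis set, M06-2X/6-311+G(d,p)?

A: Here we have a barrier in electronic energy above the reactant at its lowest located minimum at M06-2X/6-311+G(d,p)//B3LYP-D3(BJ)/def2-SVP in the gas phase that comes to 31.3 kcal/mol. The two sides are set apart by a 0.4 kcal/mol reaction energy in electronic energy between the separate, relaxed molecules of the two sides at M06-2X/6-311+G(d,p)//B3LYP-D3(BJ)/def2-SVP in the gas phase. Set against B3LYP-D3(BJ)/def2-SVP, M06-2X/6-311+G(d,p)//B3LYP-D3(BJ)/def2-SVP raises the barrier, counted from the reactant at its lowest located minimum, by 1.9 kcal/mol, both in electronic energy in the gas phase.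

B: Next, ωB97M-V/def2-TZVP?

A: This single point yields a barrier in electronic energy above the reactant at its lowest located minimum at ωB97M-V/def2-TZVP//B3LYP-D3(BJ)/def2-SVP in the gas phase that comes to 31.9 kcal/mol, and for the two sides a 1.8 kcal/mol reaction energy in electronic energy between the separate, relaxed molecules of the two sides at ωB97M-V/def2-TZVP//B3LYP-D3(BJ)/def2-SVP in the gas phase. Set against B3LYP-D3(BJ)/def2-SVP, ωB97M-V/def2-TZVP//B3LYP-D3(BJ)/def2-SVP raises the barrier, counted from the reactant at its lowest located minimum, by 2.5 kcal/mol, both in electronic energy in the gas phase.

B: What remains?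

A: There the saddle point stands at a barrier in electronic energy above the reactant at its lowest located minimum at ωB97X-D/def2-TZVP//B3LYP-D3(BJ)/def2-SVP in the gas phase that comes to 32.9 kcal/mol. The step as a whole carries a 2.4 kcal/mol reaction energy in electronic energy between the separate, relaxed molecules of the two sides at ωB97X-D/def2-TZVP//B3LYP-D3(BJ)/def2-SVP in the gas phase. Set against B3LYP-D3(BJ)/def2-SVP, ωB97X-D/def2-TZVP//B3LYP-D3(BJ)/def2-SVP raises the barrier, counted from the reactant at its lowest located minimum, by 3.5 kcal/mol, both in electronic energy in the gas phase.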